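`FC(F)(F)c1ccc([C:5]([CH2:1][CH2:4][CH:7]=[CH2:3])=[CH2:2])cc1`

Start with what hangs on the reacting atoms. C5 carries a benzene ring, and that ring has a trifluoromethyl group at the para position. C5 is double-bonded to the methylene end C2 and single-bonded to C1. C1 and C4 are two methylene carbons joined to each other. C4 is attached to C7, which is double-bonded to the methylene end C3. Apart from the aryl ring, the chain carries only hydrogens.

The reaction as drawn is `FC(F)(F)c1ccc([C:5]([CH2:1][CH2:4][CH:7]=[CH2:3])=[CH2:2])cc1>>FC(F)(F)c1ccc([C:5](=[CH2:1])[CH2:2][CH2:3][CH:7]=[CH2:4])cc1`.

The step drawn here, read from left to right, is a Cope rearrangement. The molecules on the two sides of this step are the same, though atoms have changed places: the step is degenerate.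

The new bond C3-C2 forms and C4-C1 breaks. C7-C4 rises to a double bond and C1-C5 rises to a double bond. C3-C7 and C5-C2 each drop to a single bond. The reacting atoms form a ring of six atoms at the transition state, in a chair shape.

The next question is how high the climb should be. The forecaster reasoned from the unsubstituted parent of this step. The forecaster reasoned that the aryl group on C5 would stabilise radical-like character at that carbon in the transition state. The forecaster thought the remote trifluoromethyl group would change the barrier only marginally. The forecaster concluded that the barrier would lie somewhat below that of the parent. The forecaster also reasoned that no energy would separate the two sides, since the product was the same compound with its atoms relabelled.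

For the energies, the level is ωB97M-V/def2-TZVP//B3LYP-D3(BJ)/def2-SVP in the gas phase, the energies are given in electronic energy and a barrier is counted from the reactant at its lowest located minimum, unless something else is named. The calculation gives a 36.3 kcal/mol barrier above the reactant at its lowest located minimum, in electronic energy at ωB97M-V/def2-TZVP//B3LYP-D3(BJ)/def2-SVP in the gas phase. The blind forecast of 30.0 kcal/mol for the barrier in electronic energy above the reactant at its lowest located minimum at ωB97M-V/def2-TZVP//B3LYP-D3(BJ)/def2-SVP in the gas phase proved 6.3 kcal/mol too low.

A barrier also depends on where the count starts. Taken from the path's own end, the same saddle point has a 36.4 kcal/mol barrier above the minimum at the reactant end of the path, in electronic energy at ωB97M-V/def2-TZVP//B3LYP-D3(BJ)/def2-SVP in the gas phase.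

Now the choice of method. Level after level on the same structures (the saddle point and the minima on both sides, from B3LYP-D3(BJ)/def2-SVP), the barrier in electronic energy above the reactant at its lowest located minimum in the gas phase reads 29.5 kcal/mol at B3LYP-D3(BJ)/def2-SVP, 30.2 kcal/mol at B3LYP/6-31G(d), 33.0 kcal/mol at M06-2X/6-311+G(d,p), 27.8 kcal/mol at PBE0-D3(BJ)/def2-TZVP and 36.3 kcal/mol at ωB97M-V/def2-TZVP. Take the shifts in turn, with the geometry's own level as the yardstick. Set against B3LYP-D3(BJ)/def2-SVP, B3LYP/6-31G(d)//B3LYP-D3(BJ)/def2-SVP moves the barrier, counted from the reactant at its lowest located minimum, by 0.7 kcal/mol: the two values count as about the same; both barriers are in electronic energy in the gas phase. Next, set against B3LYP-D3(BJ)/def2-SVP, M06-2X/6-311+G(d,p)//B3LYP-D3(BJ)/def2-SVP raises the barrier, counted from the reactant at its lowest located minimum, by 3.5 kcal/mol; both barriers are in electronic energy in the gas phase. Lastly, set against B3LYP-D3(BJ)/def2-SVP, PBE0-D3(BJ)/def2-TZVP//B3LYP-D3(BJ)/def2-SVP lowers the barrier, counted from the reactant at its lowest located minimum, by 1.7 kcal/mol; both barriers are in electronic energy in the gas phase.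

What remains is where the step leads. The step ends with a reaction energy that comes to 0.0 kcal/mol between the minima at the two ends of the path, in electronic energy at ωB97M-V/def2-TZVP//B3LYP-D3(BJ)/def2-SVP in the gas phase. The step also shows a reaction energy that comes to 0.0 kcal/mol between the minima at the two ends of the path, in electronic energy at B3LYP-D3(BJ)/def2-SVP in the gas phase. It has a reaction energy that comes to 0.0 kcal/mol between the reactant and the product, each at its lowest located minimum, in electronic energy at ωB97M-V/def2-TZVP//B3LYP-D3(BJ)/def2-SVP in the gas phase. The blind forecast of 0.0 kcal/mol for the reaction energy in electronic energy between the reactant and the product, each at its lowest located minimum at ωB97M-V/def2-TZVP//B3LYP-D3(BJ)/def2-SVP in the gas phase proved exactly right, which counts as a hit.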